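In `COC(=O)[C:1](C#N)=[N+:4]=[N-:3].O=C[CH:8]=[CH2:6]>>COC(=O)[C@@:1]1(C#N)[N:4]=[N:3][C@H:8](C=O)[CH2:6]1` two bonds form, C1-C6 and N3-C8, and they close a ring of five atoms. One partner is a diazo compound whose diazo carbon carries a methyl ester group and a cyano group; the other is an alkene with an aldehyde group on one end and a methylene group at the other. The product is a ring with a nitrogen-nitrogen double bond.

For the two partners, the reactant end of the path is one complex in which the two partners lie side by side.

In the order reactant end of the path, transition state, product end, the bonds that change have these Wiberg orders (IAO basis, at B3LYP-D3(BJ)/def2-SVP): C1-C6 0.00, 0.42, 0.98; N3-C8 0.00, 0.31, 0.97; C1-N4 1.26, 1.12, 0.89; C6-C8 1.89, 1.45, 0.98; N4-N3 2.51, 2.34, 2.00.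

Over the bonds that form or break (C1-C6 and N3-C8), and not over those that only change their order, the synchronicity at the transition state comes to 0.85; at 1 all of them would have gone through the same share of their change in bond order.

Again reactant end, transition state, product end of the path: the labelled atoms' IAO charges, at B3LYP-D3(BJ)/def2-SVP, in e: C1 -0.15, -0.04, 0.01; N4 0.28, 0.13, -0.09; N3 0.01, 0.00, -0.08; C6 -0.21, -0.23, -0.27; C8 -0.20, -0.21, -0.08.

N4 is the middle nitrogen of the diazo group, drawn with a formal positive charge, bonded to the diazo carbon on one side and to the end nitrogen on the other; the largest shift toward negative charge among the labelled atoms on the way to the transition state is N4's: 0.15 e. C1 is the diazo carbon itself, the atom that holds the ester group and the cyano group and that becomes the ring carbon with four carbon or nitrogen neighbours in the product; the largest shift toward positive charge among the labelled atoms on the way to the transition state is C1's: 0.11 e.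

The larger part of the shift in charge on the labelled atoms takes place after the transition state.

The Wiberg orders of an atom's own changing bonds, summed at the reactant end of the path, then at the transition state, then at the product end: N4 (C1-N4 and N4-N3): 3.77, 3.46, 2.89, with a value at the transition state that is neither its lowest nor its highest by as much as 0.10; C1 (C1-C6 and C1-N4): 1.26, 1.54, 1.87, with a value at the transition state that is neither its lowest nor its highest by as much as 0.10.

For the ring closure between the diazo group and the alkene, the calculation gives a barrier in electronic energy above the separated molecules at ωB97M-V/def2-TZVP//B3LYP-D3(BJ)/def2-SVP in the gas phase that comes to 18.7 kcal/mol.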